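A: The bonds to make and break stand in the drawn reaction, `CC[S@+:2]([CH2:5][CH3:9])[CH-:6]c1c(F)c(F)c(F)c(F)c1F>>[CH2:9]=[CH2:5].CC[S:2][CH2:6]c1c(F)c(F)c(F)c(F)c1F`: H9-C6 forms, while H9-C9 and C5-S2 break.

B: What becomes of C9-C5?

A: It rises to a double bond, and C5 and C9 leave as the alkene `[CH2:9]=[CH2:5]`. H9 starts on C9, in one ethyl group on S2, and ends on C6. S2 keeps its other ethyl group and C6, and the drawn product is the sulfide `CCSCc1c(F)c(F)c(F)c(F)c1F`.

B: What do the formal charges look like on the left?

A: S2 carries a plus and C6 a minus, side by side, and C6 also bears the pentafluorophenyl ring. On the right both charges are gone.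

A: As drawn, from left to right, this step is an alpha',beta elimination of a free sulfonium ylide over five centres, the ylide carbon taking the beta hydrogen, giving an alkene and a sulfide.

B: Where was the geometry found?

A: The saddle point and the minima on both sides were optimised at B3LYP-D3(BJ)/def2-SVP. Every other level is a single point on those geometries.

B: Two things are open then. How high is the barrier at each level, and how far does the number differ from level to level? And what is the reaction energy at each?

A: What follows is electronic energy at B3LYP-D3(BJ)/def2-SVP in the gas phase wherever nothing else is named, with each barrier counted from the reactant at its lowest located minimum. The step has a barrier of 13.8 kcal/mol in electronic energy above the reactant at its lowest located minimum at B3LYP-D3(BJ)/def2-SVP in the gas phase.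

B: Now the other levels, one functional after another. Which comes next?

A: First in line comes a barrier of 18.6 kcal/mol in electronic energy above the reactant at its lowest located minimum at M06-2X/6-31G(d)//B3LYP-D3(BJ)/def2-SVP in the gas phase.

B: Then one functional on two basis sets. What does each give?

A: On the first basis set the step has a barrier of 18.6 kcal/mol in electronic energy above the reactant at its lowest located minimum at ωB97X-D/def2-SVP//B3LYP-D3(BJ)/def2-SVP in the gas phase. On the second it has a barrier of 19.3 kcal/mol in electronic energy above the reactant at its lowest located minimum at ωB97X-D/6-311+G(d,p)//B3LYP-D3(BJ)/def2-SVP in the gas phase.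

B: And the last level?

A: The last single point comes to a barrier of 23.1 kcal/mol in electronic energy above the reactant at its lowest located minimum at ωB97M-V/def2-TZVP//B3LYP-D3(BJ)/def2-SVP in the gas phase.

B: Now the reaction energies, in the same order. What does the geometry's own level give?

A: The step as drawn has a -18.5 kcal/mol reaction energy in electronic energy between the separate, relaxed molecules of the two sides at B3LYP-D3(BJ)/def2-SVP in the gas phase. Next stands a -21.0 kcal/mol reaction energy in electronic energy between the separate, relaxed molecules of the two sides at M06-2X/6-31G(d)//B3LYP-D3(BJ)/def2-SVP in the gas phase. Then comes a -19.7 kcal/mol reaction energy in electronic energy between the separate, relaxed molecules of the two sides at ωB97X-D/def2-SVP//B3LYP-D3(BJ)/def2-SVP in the gas phase. After that comes a -22.0 kcal/mol reaction energy in electronic energy between the separate, relaxed molecules of the two sides at ωB97X-D/6-311+G(d,p)//B3LYP-D3(BJ)/def2-SVP in the gas phase. The last entry is a -18.3 kcal/mol reaction energy in electronic energy between the separate, relaxed molecules of the two sides at ωB97M-V/def2-TZVP//B3LYP-D3(BJ)/def2-SVP in the gas phase.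

B: Back to the barriers. How far does each stand from the geometry's own level, taken in the same order?

A: In electronic energy in the gas phase, the change from B3LYP-D3(BJ)/def2-SVP to M06-2X/6-31G(d)//B3LYP-D3(BJ)/def2-SVP raises the barrier, counted from the reactant at its lowest located minimum, by 4.8 kcal/mol.

B: And that one functional, on its first basis set?

A: In electronic energy in the gas phase, the change from B3LYP-D3(BJ)/def2-SVP to ωB97X-D/def2-SVP//B3LYP-D3(BJ)/def2-SVP raises the barrier, counted from the reactant at its lowest located minimum, by 4.8 kcal/mol.

B: On its second?

A: In electronic energy in the gas phase, the change from B3LYP-D3(BJ)/def2-SVP to ωB97X-D/6-311+G(d,p)//B3LYP-D3(BJ)/def2-SVP raises the barrier, counted from the reactant at its lowest located minimum, by 5.5 kcal/mol.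

B: And the last level?

A: In electronic energy in the gas phase, the change from B3LYP-D3(BJ)/def2-SVP to ωB97M-V/def2-TZVP//B3LYP-D3(BJ)/def2-SVP raises the barrier, counted from the reactant at its lowest located minimum, by 9.3 kcal/mol.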